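`Fc1c(F)c(F)c([C:7]#[N+:3][CH2-:8])c(F)c1F.C[C:6](C(F)(F)F)=[O:4]`

Notes to self on this series. One position varies, the group on C7, and four groups are tried there: pentafluorophenyl, 4-bromophenyl, 3-methoxyphenyl and 4-(trifluoromethyl)phenyl.

Take the pentafluorophenyl case as the drawing to keep in mind: `Fc1c(F)c(F)c([C:7]#[N+:3][CH2-:8])c(F)c1F.C[C:6](C(F)(F)F)=[O:4]>>C[C@:6]1(C(F)(F)F)[C:7](c2c(F)c(F)c(F)c(F)c2F)=[N:3][CH2:8][O:4]1`. As drawn, the reactant `[CH2-:8][N+:3]#[C:7]c1c(F)c(F)c(F)c(F)c1F` has a positive formal charge on N3 and a negative one on C8, and C7 is triply bonded to N3. The partner is the same ketone throughout, `C[C:6](=[O:4])C(F)(F)F`, with C6 double-bonded to O4 and bearing a methyl and a trifluoromethyl group. Two bonds form, C7-C6 and C8-O4, while C6-O4 drops to a single bond and C7-N3 to a double bond. The product `C[C@@]1(C(F)(F)F)OCN=C1c1c(F)c(F)c(F)c(F)c1F` contains a five-membered ring with one oxygen and one nitrogen in it.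

What differs sits on the aryl ring attached to C7, one of the atoms that takes a new bond. In `[CH2-:8][N+:3]#[C:7]c1ccc(Br)cc1` and `[CH2-:8][N+:3]#[C:7]c1ccc(C(F)(F)F)cc1` a single group stands para to the bond to C7. In `[CH2-][N+]#Cc1cccc(OC)c1` the methoxy group stands meta to it. In `[CH2-][N+]#Cc1c(F)c(F)c(F)c(F)c1F` every free ring carbon bears fluorine. That gives three groups by place: para, meta, and all positions.

How high is the barrier, and how does it differ across the four? Unless the sentence names something else, read every energy as electronic energy at ωB97M-V/def2-TZVP on geometries from B3LYP-D3(BJ)/def2-SVP in the gas phase and every barrier as measured from the complex of the two partners. The four line up in rising order of the barrier in electronic energy above the complex of the two partners at ωB97M-V/def2-TZVP//B3LYP-D3(BJ)/def2-SVP in the gas phase: the 3-methoxyphenyl member, 1.6 kcal/mol, and the 4-bromophenyl member, 2.1 kcal/mol, and the 4-(trifluoromethyl)phenyl member, 2.3 kcal/mol, about the same; the pentafluorophenyl member, 3.7 kcal/mol. The spread comes to a range of 2.1 kcal/mol between the lowest and the highest value of the barrier in electronic energy above the complex of the two partners at ωB97M-V/def2-TZVP//B3LYP-D3(BJ)/def2-SVP in the gas phase in the series.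

Which other quantity changes from member to member alongside that? Start with a distance, the gap between C8 and O4 at the saddle point. Sorted that way, the members stand in rising order of the length of C8-O4 at the transition state: the pentafluorophenyl member, 2.32 Å; the 4-(trifluoromethyl)phenyl member, 2.36 Å, and the 4-bromophenyl member, 2.37 Å, and the 3-methoxyphenyl member, 2.38 Å, about the same. The other forming bond stands at C7-C6 at 2.15 Å at the transition state of the pentafluorophenyl member and C7-C6 at 2.17 Å at the transition state of the 3-methoxyphenyl member. The optimised structures of the two para members have C7-C6 at 2.18 Å at the transition state of the 4-(trifluoromethyl)phenyl member and C7-C6 at 2.18 Å at the transition state of the 4-bromophenyl member.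

Now the whole step, from the complex to the closed ring. The pentafluorophenyl closure ends with a reaction energy of -55.6 kcal/mol in electronic energy between the minima at the two ends of the path at ωB97M-V/def2-TZVP//B3LYP-D3(BJ)/def2-SVP in the gas phase for the pentafluorophenyl member. The meta case comes out with a reaction energy of -56.5 kcal/mol in electronic energy between the minima at the two ends of the path at ωB97M-V/def2-TZVP//B3LYP-D3(BJ)/def2-SVP in the gas phase for the 3-methoxyphenyl member. Its para neighbours are at a reaction energy of -57.0 kcal/mol in electronic energy between the minima at the two ends of the path at ωB97M-V/def2-TZVP//B3LYP-D3(BJ)/def2-SVP in the gas phase for the 4-bromophenyl member. Beside that stands a reaction energy of -57.1 kcal/mol in electronic energy between the minima at the two ends of the path at ωB97M-V/def2-TZVP//B3LYP-D3(BJ)/def2-SVP in the gas phase for the 4-(trifluoromethyl)phenyl member.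

Next, how far has each new bond come at the saddle point? By bond order is meant the Wiberg bond order in the IAO basis, at B3LYP-D3(BJ)/def2-SVP. C7-C6 has covered 34% of the way to its product bond order at the transition state of the pentafluorophenyl member, and C8-O4 has covered 18% of the way to its product bond order. Put as a fact of that structure, at the transition state of the pentafluorophenyl member, C8-O4 is less advanced than C7-C6. Then the trifluoromethyl case: C7-C6 has covered 30% of the way to its product bond order at the transition state of the 4-(trifluoromethyl)phenyl member, and C8-O4 has covered 15% of the way to its product bond order. Likewise, C7-C6 is further along than C8-O4 at the transition state of the 4-(trifluoromethyl)phenyl member. On to the bromo case: C7-C6 has covered 29% of the way to its product bond order at the transition state of the 4-bromophenyl member, and C8-O4 has covered 14% of the way to its product bond order. And the methoxy case: C7-C6 has covered 29% of the way to its product bond order at the transition state of the 3-methoxyphenyl member, and C8-O4 has covered 14% of the way to its product bond order.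

Where on the path does the saddle point sit? In the calculation, the transition state is early in all four members.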